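Here is the step as drawn: `C1C[C:3](=[CH2:2])[C:8]1=[CH2:1].CC/[CH:9]=[N:5]/C>>CC[C@H:9]1[CH2:1][C:8]2=[C:3](CC2)[CH2:2][N:5]1C`. I read the groups off it. C9 carries an ethyl group and one hydrogen. N5 carries a methyl group. C1 and C2 are bare methylene ends. They hang on C8 and C3, and those two neighbours sit in a four-membered ring. As drawn, from left to right, this step is a hetero-Diels-Alder reaction of a diene with a heterodienophile.

I write down the bond changes. C1-C9 forms. C2-N5 forms. C9-N5 drops to a single bond. C1-C8 and C3-C2 each drop to a single bond. C8-C3 rises to a double bond. The product has a new six-membered ring, fused to the four-membered one.

How high is the climb? I take the forecaster's reasoning before any number. The forecaster reasoned that the small ring held the diene rigid in its reactive arrangement. That rigidity should spare any conformational penalty. The forecaster judged the imine an unactivated partner. Its methyl and ethyl groups would do nothing to polarize the double bond. The forecaster expected a mediocre orbital match with a plain hydrocarbon diene. It concluded that the barrier would be somewhat above that of a typical hydrocarbon cycloaddition.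

The forecaster also reasoned that trading two pi bonds for two sigma bonds would release much energy. It expected the new double bond inside the four-membered ring to cost some of that back. The carbon-nitrogen trade should pay less than a carbon-carbon one. It concluded that the reaction would be clearly exothermic.

Now I need an energy. The setting, unless another is named: electronic energy, ωB97M-V/def2-TZVP//B3LYP-D3(BJ)/def2-SVP, the gas phase, with a barrier measured from the separated molecules. The transition state computed for this step is the endo one; the exo one lies lower in energy. The calculation gives a barrier that comes to 28.1 kcal/mol in electronic energy above the separated molecules at ωB97M-V/def2-TZVP//B3LYP-D3(BJ)/def2-SVP in the gas phase. The blind forecast of 30.0 kcal/mol for the barrier in electronic energy above the separated molecules at ωB97M-V/def2-TZVP//B3LYP-D3(BJ)/def2-SVP in the gas phase turned out 1.9 kcal/mol too high, which counts as a hit.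

I keep the structures and change the method: level after level on the same structures (the saddle point and the minima on both sides, from B3LYP-D3(BJ)/def2-SVP), the barrier in electronic energy above the separated molecules in the gas phase reads 21.7 kcal/mol at B3LYP-D3(BJ)/def2-SVP, 26.7 kcal/mol at M06-2X/def2-TZVP, 25.3 kcal/mol at ωB97X-D/def2-SVP and 28.1 kcal/mol at ωB97M-V/def2-TZVP. I take the shifts one at a time. With B3LYP-D3(BJ)/def2-SVP as the reference, M06-2X/def2-TZVP//B3LYP-D3(BJ)/def2-SVP gives a barrier, counted from the separated molecules, that is 5.0 kcal/mol higher, in electronic energy in the gas phase. Then the other one. With B3LYP-D3(BJ)/def2-SVP as the reference, ωB97X-D/def2-SVP//B3LYP-D3(BJ)/def2-SVP gives a barrier, counted from the separated molecules, that is 3.6 kcal/mol higher, in electronic energy in the gas phase.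

Where does the step lead? I note a reaction energy of -22.3 kcal/mol in electronic energy between the minima at the two ends of the path at B3LYP-D3(BJ)/def2-SVP in the gas phase. The path ends with a reaction energy of -25.1 kcal/mol in electronic energy between the minima at the two ends of the path at ωB97M-V/def2-TZVP//B3LYP-D3(BJ)/def2-SVP in the gas phase. The calculation also has a reaction energy of -29.0 kcal/mol in electronic energy between the separate, relaxed molecules of the two sides at ωB97M-V/def2-TZVP//B3LYP-D3(BJ)/def2-SVP in the gas phase. The blind forecast of -32.0 kcal/mol for the reaction energy in electronic energy between the separate, relaxed molecules of the two sides at ωB97M-V/def2-TZVP//B3LYP-D3(BJ)/def2-SVP in the gas phase turned out 3.0 kcal/mol too low.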